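Let us put both structures on the board and read them slowly. The reactant is `N#C[CH2:9][C:8](O)(O)[C-:2]=[NH2+:7]`, the product `N#C[CH2:9][C:2]([NH2:7])=[C:8](O)O`. In the reactant C8 carries two hydroxyl groups, the methylene carbon C9 and the carbon C2. C9 in turn bears the cyano group. C2 is drawn with a formal negative charge and a double bond to N7, and N7 carries two hydrogens and a formal positive charge. Apart from C8 and N7, C2 has no further partner in the drawing.

In the product the cyanomethyl group stands on C2. C9-C8 breaks and C9-C2 forms, so the methylene carbon moves from one carbon to its neighbour. C8 and C2 stay joined throughout; C8-C2 rises to a double bond, and C2-N7 drops to a single bond, leaving a neutral amino group on C2. C8 keeps its two hydroxyl groups. The three reacting carbons C9, C8 and C2 form a ring of three atoms at the transition state.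

What is open for us? Do the bond that is given up and the bond that is made change together, or one after the other? Where on the path does the top lie, and how high is it?

Two conventions go on the board now: bond orders are Wiberg bond orders in the IAO basis, and barriers are counted from the minimum at the reactant end of the path; unless something else is named they are given in electronic energy, in the gas phase, at B3LYP-D3(BJ)/def2-SVP.

Now we walk along the path from the reactant end. We stop in the middle of the stretch and look at the methylene carbon and its distances to the two carbons on either side: at 50% of the stretch of the path in which the bonds change the electronic energy at B3LYP-D3(BJ)/def2-SVP in the gas phase is 27.4 kcal/mol above the minimum at the reactant end of the path, with C9-C2 at 2.21 Å (bond order 0.25), C9-C8 at 2.17 Å (0.38).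

Where is the top from here? In the calculation, the transition state comes at 58% of the stretch of the path in which the bonds change. The climb comes out as a 28.1 kcal/mol barrier in electronic energy above the minimum at the reactant end of the path at B3LYP-D3(BJ)/def2-SVP in the gas phase. Single points on the same geometries give a 34.1 kcal/mol barrier in electronic energy above the minimum at the reactant end of the path at ωB97M-V/def2-TZVP//B3LYP-D3(BJ)/def2-SVP in the gas phase.

Beyond the top the thing to watch is again C9, and what it holds with C2 and with C8. We stop once on the product side: at 76% of the stretch of the path in which the bonds change the electronic energy at B3LYP-D3(BJ)/def2-SVP in the gas phase is 22.4 kcal/mol above the minimum at the reactant end of the path, with C9-C2 at 1.89 Å (bond order 0.64), C9-C8 at 2.29 Å (0.14).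

That leaves the question of sequence for the two bonds at C9. Each bond has its own midpoint on the path. For the bond that is given up, C9-C8 reaches half of its change at 42% of the stretch of the path in which the bonds change. For the bond that is made, C9-C2 reaches half of its change at 68% of that stretch. As for the sequence, along the path C9-C8 changes before C9-C2.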